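Every bond stays in place on both sides of this step, and one drawing serves for both ends: `Cc1c(c(c(C)c2c1[O:1][C@@:7](CC2)([C:3]([NH:5][c:2]1nccc[cH:6]1)=[O:4])C)O)C`. Your question was this: how much energy does it take to carry the pyridine ring around C3-N5? The carbon C3 holds O4 and joins C7 of the oxygen-containing ring, while N5 holds H5 and reaches the pyridine ring through C2. The motion is a turn around the carbon-nitrogen bond in an N-aryl amide. At the start H5 stands on the side of O4, and at the end C2 does. Both geometries and energies rest on OrbMol v2 (a neural network potential).

The forecaster read the start as the less favoured cis-type amide, with the pyridine ring pointing toward the crowded carbon C7 and forced out of the amide plane at a cost in conjugation. The end looked like the normal arrangement, where the ring could lie flat, the hydrogen on C6 could touch O4 weakly, and the ring nitrogen could point away from the carbonyl oxygen. H5 near O1 promised a further weak hydrogen-bond contact, so the forecaster called the step clearly downhill, and by more than in a simple anilide. At the saddle point the forecaster pictured the nitrogen lone pair leaving the carbonyl and N5 pyramidalizing. An electron-poor pyridine ring already competes for that lone pair, so less amide resonance was there to lose than in an alkyl amide, and the forecaster placed the barrier from the strained start well under the one from the stable end. The axis, losing its partial double-bond character, was expected to stretch.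

Here is the answer to your question. Barriers start from the first minimum, as gas-phase electronic energy. The step climbs over an 8.8 kcal/mol barrier. One starting conformer stands behind the barrier. The guess for the barrier, 13.0 kcal/mol, came out 4.2 kcal/mol too high. Next comes the energy of the whole step. The step ends 9.1 kcal/mol below its start, which leaves a return barrier of 17.9 kcal/mol. The guess for the end minus the start, -6.5 kcal/mol, came out 2.6 kcal/mol too high.

Now turn to the geometry, beginning with the bond that carries the motion. At the saddle point C3-N5 reads 1.44 Å; it is 1.37 Å at the start and 1.36 Å at the end. For the axis at the transition state the guess, 1.44 Å, equals what was computed. Three further readings fill in the surroundings. The angle sum at N5 is 360° at the start, about 345° at the saddle and 360° at the end. At the transition state C3-O4 is 1.20 Å; it is 1.22 Å at the start and 1.22 Å at the end. C3-C7 runs from 1.55 Å through 1.55 Å at the transition state to 1.54 Å. Two torsions follow the swing itself. At the transition state the torsion angle O4-C3-N5-H5 comes to 111°; it is about 15° at the start and about 180° at the end. The torsion O4-C3-N5-C2 goes from about -170° through -116° at the transition state to about 5°. At the saddle point H5 and C2 straddle the carbonyl plane and lean away from O4. The ether oxygen and the pyridine ring complete the picture. The distance H5···O1 is 3.9 Å at the start, 2.9 Å in the transition structure and 2.2 Å at the end. The group joined through N5-C2 turns as well: at the start the twist about N5-C2 (zero when flat) is about 50°, at the saddle point about 35°, at the end about 5°.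

Two notes on these figures remain. The potential imitates ωB97M-V in def2-TZVPD. The second note concerns the path. Only one of the two ways over the top was computed.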